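`COC(=O)O[C:2]1=[CH:1][C@@H:5](OC)[C:6]1=O`

The bonds to be made and broken lie between four pairs of labelled atoms, C6-C5, C6-C2, C2-C1 and C1-C5, in the reaction `COC(=O)O[C:2]1=[CH:1][C@@H:5](OC)[C:6]1=O>>COC(=O)O[C:2](/[CH:1]=[CH:5]\OC)=[C:6]=O`. The step drawn here, read from left to right, is an electrocyclic ring opening of a cyclobutenone to a vinylketene.

The reactant `COC(=O)O[C:2]1=[CH:1][C@@H:5](OC)[C:6]1=O` is built on a four-membered carbocycle of C2, C1, C5 and C6. C2 and C1 share the ring's carbon-carbon double bond. C6 is the ketone carbon of the ring: it bears an oxygen as a carbonyl group and is joined to C2 and C5 by single bonds. Besides its ring bonds, C2 carries the oxygen of a methyl carbonate group, so this alkene carbon has no hydrogen. C1 carries one hydrogen. C5 is the saturated carbon of the ring: it carries one hydrogen and a methoxy group, and it is the one stereocentre of the molecule, drawn with a defined configuration.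

The ring opens at one place: C6-C5 breaks. No bond forms between atoms that were apart in the reactant. C6-C2 rises to a double bond, C1-C5 rises to a double bond, and C2-C1 drops to a single bond. The product `CO/[CH:5]=[CH:1]\[C:2](=[C:6]=O)OC(=O)OC` is open-chained. Its new features are a ketene unit, in which C6 bears double bonds to C2 and to its oxygen, and an alkene between C1 and C5, with the methoxy group and C2 drawn cis across it. The methyl carbonate group stays on C2, and the methoxy group stays on C5.

Geometries from B3LYP-D3(BJ)/def2-SVP; on them electronic energies in the gas phase, barriers from the reactant at its lowest located minimum. This step's barrier reads 35.1 kcal/mol at B3LYP-D3(BJ)/def2-SVP and 35.3 kcal/mol at B3LYP-D3(BJ)/def2-TZVP, a move by +0.2 kcal/mol. The 578 steps of its class computed alike show -1.3 kcal/mol in the median for that change, eight of ten between -2.1 kcal/mol and -0.7 kcal/mol: this step lies over the upper end of that span. The barrier at B3LYP-D3(BJ)/def2-SVP with the class's median added came within 0.8 kcal/mol of the barrier at B3LYP-D3(BJ)/def2-TZVP in eight of ten or more of these steps: allow for as much on a next step of the class. Held against this step: the sum, 33.8 kcal/mol, lies 1.5 kcal/mol from the barrier at B3LYP-D3(BJ)/def2-TZVP, 35.3 kcal/mol: outside the allowance.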